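Start with what sits on the reacting atoms of `C[O:9][N:1](N)/[N:5]=[CH:8]/N`. N1 carries three things: the methoxy oxygen O9, an amino group, and N5. N5 is drawn with a double bond to C8, and C8 bears a hydrogen and an amino group of its own. The product is `C[O:9][CH:8](N)/[N:5]=[N:1]/N`. There the methoxy group stands on C8, which now has four single bonds, and the double bond is drawn between N5 and N1. Reading the two drawings side by side, C8-O9 forms and N1-O9 breaks. C8-N5 drops to a single bond, and N1-N5 rises to a double bond. The methoxy group has to travel from one end of a chain of three atoms to the other. With O9 bridging N1 and C8 across N5, the reacting atoms make a ring of four atoms at the transition state.

What would a chemist say from the drawings alone? A forecaster who saw only the structures reasoned that a shift of a single-bonded group through so small a ring should be costly. It thought that the lone pairs on oxygen could reach for the carbon as the old bond stretches, and that this should ease the cost somewhat. It reasoned that the amino group on the carbon should make that carbon a reluctant partner for oxygen. It also expected the amino group on the nitrogen end to help the new double bond along. On the sequence, the forecaster reasoned that the bond from nitrogen to oxygen should be weak and should stretch before oxygen comes within bonding reach of carbon. It expected the saddle point to lie midway between the two minima. It pictured the oxygen lone pair engaging carbon throughout, so that the whole change would happen in one go.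

Now follow the path from the reactant end. Two conventions are needed for that: unless something else is named, an energy here is an electronic energy at B3LYP-D3(BJ)/def2-SVP in the gas phase, and a barrier is counted from the minimum at the reactant end of the path, and the bond orders are of Wiberg's kind, in the IAO basis. The thing to watch is where O9 stands between its old partner and its new one. Near the start of the stretch, 1% into the stretch of the path in which the bonds change, the electronic energy at B3LYP-D3(BJ)/def2-SVP in the gas phase stands at 2.8 kcal/mol above the minimum at the reactant end of the path; C8-O9 is 2.62 Å long (bond order 0.03), N1-O9 is 1.56 Å long (0.80).

Where along the way does the top of the hill come? In the calculation, the transition state comes at 52% of the stretch of the path in which the bonds change. About that position, the blind forecast that the transition state would be central holds: judged by how far the bond changes have come, the transition state is central. At the top the path has a barrier in electronic energy above the minimum at the reactant end of the path at B3LYP-D3(BJ)/def2-SVP in the gas phase that comes to 14.2 kcal/mol. A single-point energy on the same geometries yields a barrier in electronic energy above the minimum at the reactant end of the path at ωB97M-V/def2-TZVP//B3LYP-D3(BJ)/def2-SVP in the gas phase that comes to 22.4 kcal/mol. As for the height, the blind forecast of 38.0 kcal/mol for the barrier in electronic energy above the minimum at the reactant end of the path at B3LYP-D3(BJ)/def2-SVP in the gas phase was 23.8 kcal/mol too high.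

Beyond the saddle point, look again at the two contacts of O9 and at the energy. On the product side, 74% into the stretch of the path in which the bonds change, the electronic energy at B3LYP-D3(BJ)/def2-SVP in the gas phase stands at 7.1 kcal/mol above the minimum at the reactant end of the path; C8-O9 is 1.96 Å long (bond order 0.50), N1-O9 is 2.41 Å long (0.09).

Which of the two bonds to O9 moves ahead of the other? The blind forecast that N1-O9 would change before C8-O9 along the path holds: along the path N1-O9 changes before C8-O9. Does the path show a pause between them? The forecast that the path would run in one stage holds: along the path the bonds change in one stage.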